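The forecaster had the two drawn structures, the list of bonds that change, and the method and medium of the calculation. It had no computed energy, no optimised geometry and no frequency. The starting material is `O=C1CC(O)=C(O)C1=O`, a five-membered carbon ring. With labels it reads `O=[C:8]1C[C:9](O)=[C:4](O)[C:7]1=[O:2]`. C8 and C7 are neighbouring ring carbonyl carbons, C4 and C9 are the two ends of a ring double bond, and each of these two carries a hydroxyl group. A methylene group links C8 to C9 on the other side of the ring.

The product is `[O:2]=[C:7]=[C:4](O)[C:9]1(O)C[C:8]1=O`. Reading one drawing against the other, C8 lets go of C7 and attaches to C9. In terms of bonds, C9-C8 forms and C7-C8 breaks. C8, the methylene carbon and C9 then make up a three-membered ring that still holds the carbonyl group of C8. C7 is left outside this ring, tied only to C4 and O2. In the drawing, C4-C7 rises to a double bond, and C4-C9 drops to a single bond. No hydrogen moves. The reacting atoms C8, C9, C4 and C7 form a ring of four atoms at the transition state.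

From this picture the forecaster reasoned toward four things. It thought that a small ring with a carbonyl group in it, together with a cumulated pair of double bonds, should cost a great deal against the conjugated five-membered ring. The forecaster concluded that the step would be strongly uphill, and that the transition state should therefore look like the product. The forecaster pictured C8 bridging C7 and C9 at that point. It expected the old bond to C7 to be stretched past a merely weakened single bond. The new bond to C9 was expected to be substantially made, yet still longer than the ring bond that it should become. On the height, the forecaster argued that the hydroxyl oxygens might help C9 accept the migrating carbon, but that this help could not pay for what is given up. It expected the barrier to lie somewhat above the reaction energy, because the bridging geometry would force awkward angles on the migrating group.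

Now to the optimised saddle point, starting with its geometry. The bond being made shows a C9-C8 distance of 1.75 Å at the transition state, against a C9-C8 distance of 1.49 Å at the product end of the path. On this length, the blind forecast of 1.80 Å for C9-C8 at the transition state is 0.05 Å longer than the calculated value and counts as a hit. The bond being given up starts from a C7-C8 distance of 1.54 Å at the reactant end of the path, and the saddle point has a C7-C8 distance of 2.17 Å at the transition state. The forecast of 2.10 Å for C7-C8 is 0.07 Å shorter than the calculated value and counts as a hit. The structure has a single imaginary frequency of 501i cm-1, and of the stretching of the two forming and breaking bonds in the imaginary mode, C7-C8 makes up 69%.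

The next question is how much of the bonding has changed over at that geometry. A word on definitions is needed here: bond orders are Wiberg bond orders in the IAO basis and charges are IAO charges, at B3LYP-D3(BJ)/def2-SVP. At the saddle point the calculation finds a bond order of 0.55 for C9-C8 at the transition state and a bond order of 0.25 for C7-C8. Counted as progress, C9-C8 has covered 60% of the way to its product bond order, and C7-C8 has covered 73% of the way to its product bond order. For the pair, on average the two forming and breaking bonds stand at 67% of their change in bond order. The neighbouring bonds come with a bond order of 1.41 for C4-C7, a bond order of 1.92 for C7-O2 and a bond order of 1.11 for C4-C9. As to the course of the whole event, along the path the bonds change in one stage. Where the saddle point sits along the way from ring to ring: the blind forecast that the transition state would be late holds: this is a late transition state.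

What remains is the cost in energy. The convention comes before any value: energies are given in electronic energy at ωB97M-V/def2-TZVP//B3LYP-D3(BJ)/def2-SVP in the gas phase, unless something else is named, and a barrier is counted from the minimum at the reactant end of the path. The product side comes out with a 63.9 kcal/mol reaction energy in electronic energy between the minima at the two ends of the path at ωB97M-V/def2-TZVP//B3LYP-D3(BJ)/def2-SVP in the gas phase. Two other functionals were tried on the same geometries. One gives a barrier in electronic energy above the minimum at the reactant end of the path at B3LYP-D3(BJ)/def2-SVP in the gas phase that comes to 85.0 kcal/mol. The other gives a barrier in electronic energy above the minimum at the reactant end of the path at M06-2X/def2-TZVP//B3LYP-D3(BJ)/def2-SVP in the gas phase that comes to 85.7 kcal/mol. The reference method yields a barrier in electronic energy above the minimum at the reactant end of the path at ωB97M-V/def2-TZVP//B3LYP-D3(BJ)/def2-SVP in the gas phase that comes to 86.5 kcal/mol. For the height of the climb, the blind forecast of 62.0 kcal/mol for the barrier in electronic energy above the minimum at the reactant end of the path at ωB97M-V/def2-TZVP//B3LYP-D3(BJ)/def2-SVP in the gas phase lies 24.5 kcal/mol under the calculated value.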